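How far does the barrier of this step differ when one saddle point is taken to other levels of theory?

Let us begin with the drawings. In `C=C(C)[CH:2]=[O:3]`, C2 is the aldehyde carbon: it is double-bonded to O3 and joined to a carbon that bears a methyl group and a methylene end. In `[CH3:9][CH2:4][C:1]#N`, C1 is the carbon of the cyano group and sits on the methylene carbon C4. Next to C4 stands the methyl carbon C9, and H9 is one of its hydrogens.

Now set the two sides side by side: `C=C(C)[CH:2]=[O:3].N#[C:1][CH2:4][CH3:9]>>[CH2:9]=[CH2:4].C=C(C)[CH:2]([OH:3])[C:1]#N`. C1-C2 forms and H9-O3 forms. C4-C1 breaks and C9-H9 breaks. C4-C9 rises to a double bond, which gives `[CH2:9]=[CH2:4]`. C2-O3 drops to a single bond, and in `C=C(C)[CH:2]([OH:3])[C:1]#N` the carbon C2 carries both the cyano group and a hydroxyl group. At the saddle point the reacting atoms form a ring of six atoms: C1, C2, O3, H9, C9 and C4.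

The saddle point and the minima on both sides were optimised at B3LYP-D3(BJ)/def2-SVP. Every other level here is a single point on those geometries. So two questions are open. How high is the saddle point above the two starting molecules at each level? And how far apart do the levels stand?

Barriers are counted from the separated molecules; unless something else is named they are given in electronic energy, in the gas phase, at B3LYP-D3(BJ)/def2-SVP. The optimisation's own level yields a 67.8 kcal/mol barrier in electronic energy above the separated molecules at B3LYP-D3(BJ)/def2-SVP in the gas phase. Take away the dispersion term from that name, and the calculation gives a 74.8 kcal/mol barrier in electronic energy above the separated molecules at B3LYP/def2-SVP//B3LYP-D3(BJ)/def2-SVP in the gas phase. A new functional on a new basis set brings a 75.6 kcal/mol barrier in electronic energy above the separated molecules at M06-2X/def2-TZVP//B3LYP-D3(BJ)/def2-SVP in the gas phase. Another functional on that same basis set yields a 78.2 kcal/mol barrier in electronic energy above the separated molecules at ωB97M-V/def2-TZVP//B3LYP-D3(BJ)/def2-SVP in the gas phase.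

Now the far end of the step, the two products against the two reactants. The optimised minima have a reaction energy in electronic energy between the separate, relaxed molecules of the two sides at B3LYP-D3(BJ)/def2-SVP in the gas phase that comes to 25.8 kcal/mol. In the same order of levels, the next single point has a reaction energy in electronic energy between the separate, relaxed molecules of the two sides at B3LYP/def2-SVP//B3LYP-D3(BJ)/def2-SVP in the gas phase that comes to 27.1 kcal/mol. Then comes a reaction energy in electronic energy between the separate, relaxed molecules of the two sides at M06-2X/def2-TZVP//B3LYP-D3(BJ)/def2-SVP in the gas phase that comes to 21.8 kcal/mol. The final one has a reaction energy in electronic energy between the separate, relaxed molecules of the two sides at ωB97M-V/def2-TZVP//B3LYP-D3(BJ)/def2-SVP in the gas phase that comes to 22.7 kcal/mol.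

That leaves the differences in the barrier, again in the same order of levels. At B3LYP-D3(BJ)/def2-SVP, in electronic energy, the D3(BJ) dispersion term lowers the barrier, counted from the separated molecules, by 6.9 kcal/mol. In electronic energy in the gas phase, the change from B3LYP-D3(BJ)/def2-SVP to M06-2X/def2-TZVP//B3LYP-D3(BJ)/def2-SVP raises the barrier, counted from the separated molecules, by 7.8 kcal/mol. In electronic energy in the gas phase, the change from B3LYP-D3(BJ)/def2-SVP to ωB97M-V/def2-TZVP//B3LYP-D3(BJ)/def2-SVP raises the barrier, counted from the separated molecules, by 10.4 kcal/mol.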